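The starting structure is `C[CH2:2]/[N+:6]([O-:9])=[N:8]\O`. An ethyl group sits on N6 through its methylene carbon C2. N6 carries the formal positive charge and also bears the oxygen O9, which has the formal negative charge. A double bond joins N6 to N8, and N8 bears a hydroxyl group.

Where can the ethyl group go? On path 1 it moves to the neighbouring oxygen, as drawn in `C[CH2:2]/[N+:6]([O-:9])=[N:8]\O>>C[CH2:2][O:9]/[N:6]=[N:8]/O`. C2-O9 forms and C2-N6 breaks. That leaves `C[CH2:2][O:9]/[N:6]=[N:8]/O`, with the ethyl group on O9 and the hydroxyl group still on N8. On path 2 it moves to the other nitrogen, as drawn in `C[CH2:2]/[N+:6]([O-:9])=[N:8]\O>>C[CH2:2][N:8](O)[N:6]=[O:9]`. C2-N8 forms, C2-N6 breaks, N6-N8 drops to a single bond and N6-O9 rises to a double bond. That leaves `C[CH2:2][N:8](O)[N:6]=[O:9]`, where N8 bears both the ethyl group and the hydroxyl group.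

Which path should have the lower barrier? The forecaster reasoned that path 1 would move the ethyl group from the positive nitrogen onto the negative oxygen. It mistakenly thought that this polarity was wrong for such a shift, though this is the normal direction of a Meisenheimer-type rearrangement. The forecaster judged that the product of path 1 would be poorly stabilised. On path 2 the receiving atom would be a neutral nitrogen, and the charges on N6 and O9 should collapse into a nitroso group as the ethyl group arrives. The forecaster argued that the stabilised product of path 2 should already be felt at the transition state. The forecaster expected that path 2 would have the lower barrier.

Now the barriers. Energies are given in electronic energy at ωB97M-V/def2-TZVP//B3LYP-D3(BJ)/def2-SVP in the gas phase, unless something else is named, and a barrier is counted from the minimum at the reactant end of the path. The blind forecast that path 2 would have the lower barrier does not hold: the barrier in electronic energy above the minimum at the reactant end of the path at ωB97M-V/def2-TZVP//B3LYP-D3(BJ)/def2-SVP in the gas phase on path 1, 64.4 kcal/mol, and that on path 2, 63.4 kcal/mol, are about the same.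

What separates the two paths in numbers? The barrier in electronic energy above the minimum at the reactant end of the path at ωB97M-V/def2-TZVP//B3LYP-D3(BJ)/def2-SVP in the gas phase of path 2 and that of path 1 lie 1.0 kcal/mol apart, which counts as about the same. On this gap, path 2 and path 1 lie too close to name a winner.

What do the two transition states look like? By bond order is meant the Wiberg bond order in the IAO basis, at B3LYP-D3(BJ)/def2-SVP. At the transition state of path 1, three of the four labelled atoms form a ring, with a bond outside it, N6-N8, whose computed order changes though it is drawn double in both reactant and product. C2-O9 has made 29% of its change in bond order at the transition state of path 1, while C2-N6 has made 57% of its change in bond order. Put as a statement about the pair, C2-N6 is further along than C2-O9 at the transition state of path 1.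

Path 2 raises the same question for its own pair, C2-N8 forming and C2-N6 breaking. C2-N8 has made 26% of its change in bond order at the transition state of path 2, while C2-N6 has made 62% of its change in bond order. For this pair, at the transition state of path 2, C2-N8 is less advanced than C2-N6.

Does one transition state stand further along overall? The mean share of their change in bond order that the two forming and breaking bonds have made at the transition state of path 1, 43%, and that at the transition state of path 2, 44%, are about the same.

How evenly do the two bonds of each path move? The synchronicity gives one number for each saddle point. The synchronicity at the transition state of path 1, 0.68, is larger than that at the transition state of path 2, 0.59.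

Where does each transition state stand between its two ends? The transition state is central in both paths.

What of the products, each set against the common reactant? The reaction energy in electronic energy between the minima at the two ends of the path at ωB97M-V/def2-TZVP//B3LYP-D3(BJ)/def2-SVP in the gas phase on path 1, -8.4 kcal/mol, is lower than that on path 2, -1.6 kcal/mol. At this level, the forecaster's guess that path 1 would give the less stabilised product does not hold.

The last question concerns the barriers at the level of the geometries. Path 1 has a barrier on path 1 of 67.2 kcal/mol in electronic energy above the minimum at the reactant end of the path at B3LYP-D3(BJ)/def2-SVP in the gas phase. Path 2 has a barrier on path 2 of 62.4 kcal/mol in electronic energy above the minimum at the reactant end of the path at B3LYP-D3(BJ)/def2-SVP in the gas phase.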